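In `[N-:2]=[N+:7]=[O:6].C[C:5](C(=O)C(F)(F)F)=[CH2:4]>>C[C@@:5]1(C(=O)C(F)(F)F)[N:2]=[N:7][O:6][CH2:4]1`, the bonds to make are O6-C4 and N2-C5, and the drawing breaks none outright: O6-N7 drops to a single bond, and C4-C5 drops to a single bond.

As drawn, from left to right, this step is a 1,3-dipolar cycloaddition of nitrous oxide to an alkene.

What stands on the left? You have two molecules. The first, `[N-:2]=[N+:7]=[O:6]`, is a chain of three atoms, N2, N7 and O6, with N7 in the middle and a double bond to each neighbour; N2 bears the formal minus charge and N7 the formal plus. The second, `[CH2:4]=[C:5](C)C(=O)C(F)(F)F`, is a ketone. Its carbonyl carbon carries a trifluoromethyl group on one side and C5 on the other.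

And what sits at the reacting carbons? C4 is a methylene end with two hydrogens, and C5 bears a methyl group as well as that carbonyl carbon.

What stands on the right? You have one molecule, `C[C@:5]1(C(=O)C(F)(F)F)[CH2:4][O:6][N:7]=[N:2]1`, and it holds a ring of five atoms. Read it in the order C5, N2, N7, O6, C4, with a double bond between the two nitrogens. The formal charges are gone. C5 now has four different neighbours, and the drawing gives it one configuration.

A reaction energy is the difference between the separate, relaxed molecules of the two sides; both levels are run on one set of geometries, from B3LYP-D3(BJ)/def2-SVP; the comparison is of electronic energies in the gas phase.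

This step's reaction energy is 4.0 kcal/mol at B3LYP/def2-SVP and -0.7 kcal/mol at B3LYP-D3(BJ)/def2-SVP; the shift is -4.7 kcal/mol; so the reaction energy changes sign with the level.

Among the 284 steps counted for this class, the shift has its median at -5.0 kcal/mol; -6.1 kcal/mol to -4.0 kcal/mol holds eight of ten; among those counted, this step lies inside that span.

As to a further step of the class, take 5.0 kcal/mol off the value at B3LYP/def2-SVP, and the result estimates that step's reaction energy at B3LYP-D3(BJ)/def2-SVP, with a margin of 1.1 kcal/mol, as far as that span reaches from the median; what the margin covers is the shift's spread among the counted steps, not the error of either level.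

This step by the rule: 4.0 kcal/mol less 5.0 kcal/mol comes to -1.0 kcal/mol, where B3LYP-D3(BJ)/def2-SVP gives -0.7 kcal/mol, 0.3 kcal/mol away, inside the margin; if the 5.0 kcal/mol is left out, the gap comes to 4.7 kcal/mol.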